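`O=C/[C:2](=[N:5]/[H])[O:9][CH:1]=[O:8]`

A: Start with the ring in which the bonds change. It has six atoms: H5, N5, C2, O9, C1 and O8. In the reactant `O=C/[C:2](=[N:5]/[H])[O:9][CH:1]=[O:8]` five bonds of that ring are already drawn, and the sixth side, between O8 and H5, is open.

B: And the products?

A: `O=C[C:2]#[N:5]` and `[OH:8][CH:1]=[O:9]`. Reading the two drawings against each other, O8-H5 forms, N5-H5 breaks and C2-O9 breaks. The hydrogen on the imine nitrogen ends on the formyl oxygen, and the ester oxygen leaves C2 with the formyl group.

B: The other three sides of the ring change as well, as drawn. N5-C2 rises to a triple bond. O9-C1 rises to a double bond. C1-O8 drops to a single bond. Six atoms, six bonds touched, two molecules out of one.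

A: Then the open questions. Where on the path does the transition state lie? How high is it? Does the hydrogen move while C2-O9 still stands, or do the transfer and the cleavage go along with each other?

B: Conventions, so that the figures mean something.

A: For the bonds, bond orders are Wiberg bond orders in the IAO basis and charges are IAO charges. For the energies, barriers are counted from the minimum at the reactant end of the path; unless something else is named they are given in electronic energy, in the gas phase, at B3LYP-D3(BJ)/def2-SVP.

B: Go to the top of the path, then. I want to see where H5 stands between its two neighbours there, and how long the bond from C2 to the ester oxygen is.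

A: At this level, 39% into the stretch of the path in which the bonds change, the energy at B3LYP-D3(BJ)/def2-SVP stands at 26.5 kcal/mol; O8-H5 is 1.18 Å long (bond order 0.45), N5-H5 is 1.32 Å long (0.40), C2-O9 is 1.78 Å long (0.45).

B: Is that point the saddle itself?

A: Yes: the transition state comes at 39% of the stretch of the path in which the bonds change. The climb comes out as a barrier of 26.5 kcal/mol in electronic energy above the minimum at the reactant end of the path at B3LYP-D3(BJ)/def2-SVP in the gas phase, and a single-point calculation on the same geometry gives a barrier of 28.7 kcal/mol in electronic energy above the minimum at the reactant end of the path at ωB97M-V/def2-TZVP//B3LYP-D3(BJ)/def2-SVP in the gas phase.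

B: Now the far side. What I look for next is the distance of the hydrogen from the nitrogen it came from, and the gap between the two fragments at C2 and O9.

A: In the calculation, 76% into the stretch of the path in which the bonds change, the energy at B3LYP-D3(BJ)/def2-SVP stands at 16.9 kcal/mol; O8-H5 is 0.99 Å long (bond order 0.71), N5-H5 is 1.66 Å long (0.14), C2-O9 is 2.13 Å long (0.13).

B: The reader can set those figures beside the ones from the top. That leaves the question of sequence. Take the pair that belongs to different events: the new bond to the hydrogen and the bond that lets the formate part go.

A: By the computed bond orders, along the path O8-H5 and C2-O9 change together.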